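The ring of atoms in which the bonds change can be read off the reaction as drawn: `C[C:6]#[N+:1][O-:3].CC(=O)/[CH:9]=[CH:8]/Cl>>CC(=O)[C@@H:9]1[C:6](C)=[N:1][O:3][C@H:8]1Cl`. At the transition state the reacting atoms form a ring of five, with C6, N1 and O3 from one molecule and C9 and C8 from the other, and in this transition state the acetyl carbonyl group is s-trans to the C9-C8 double bond. The nitrile oxide `C[C:6]#[N+:1][O-:3]` has a methyl group on C6, a triple bond from C6 to N1 and a single bond from N1 to O3, with a formal positive charge on N1 and a formal negative charge on O3. The alkene `CC(=O)/[CH:9]=[CH:8]/Cl` carries an acetyl group on C9 and a chlorine atom on C8, and these two groups stand trans across the C9-C8 double bond. What happens at the two ends of the nitrile oxide? C6 bonds to C9, the carbon with the acetyl group, and O3 bonds to C8, the carbon with the chlorine atom. Thus C6-C9 and O3-C8 both form in the same step. C6-N1 drops to a double bond, and C9-C8 drops to a single bond. N1-O3 is drawn as a single bond on both sides of the arrow, and the formal charges on N1 and O3 are gone in the product. That product, `CC(=O)[C@@H:9]1[C:6](C)=[N:1][O:3][C@H:8]1Cl`, is a five-membered ring; reading round it gives C9, C6, N1, O3 and C8, and C8 closes back onto C9. Each atom now has its place: C6 keeps its methyl group and has N1 and C9 as ring neighbours, N1 has only C6 and O3, and O3 has N1 and C8. C9 holds the acetyl group and a hydrogen atom, while C8 holds the chlorine atom and a hydrogen atom beside its bond to O3. Both C9 and C8 are drawn as stereocentres in the product. Every atom of both starting molecules stays in this one ring compound.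

Energies are electronic, at B3LYP-D3(BJ)/def2-SVP; the barrier is counted from the complex of the two partners; each number in a solvent rests on single points at the gas-phase geometries and is set against the gas phase; 0.5 kcal/mol or less counts as about the same. The calculation finds a barrier of 16.0 kcal/mol in the gas phase. None of the four media moves the barrier by more than 0.5 kcal/mol: acetonitrile down 0.4 in the conductor-like model and down 0.3 in SMD, toluene down 0.2 and up 0.3: all four count as about the same as in the gas phase. By charge is meant the IAO charge. The labelled atoms are C6, N1 and O3 of the nitrile oxide and C9 and C8 of the alkene, and at them C6-C9 and O3-C8 form, C6-N1 drops to a double bond and C9-C8 drops to a single bond. The labelled atoms bear 0.12 e less charge, whatever its sign, at the transition state than at the reactant end of the path. In every 100 of the 7,221 steps computed alike whose labelled atoms bear over 0.10 e less charge, signs aside, at the transition state, acetonitrile in the conductor-like model lowers the barrier in 31, raises it in 32 and leaves it about the same in 37: this step belongs to the 37 with about the same barrier; in SMD acetonitrile leaves this step's barrier about the same.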